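At the reactant end of the path stands `N/N=[C:6](/N)[CH:8](O)[C-:1]=[NH2+:5]`. C8 carries a hydroxyl group and one hydrogen, and it is bonded to two carbon atoms. One is C6, the carbon that bears an amino group and a double bond to the nitrogen of the hydrazone unit. The other is C1, drawn with a negative formal charge and a double bond to N5, which is drawn with a positive charge and two hydrogens. C6 and C1 are both neighbours of C8 and have no bond to one another.

The product is `N/N=[C:6](N)\[C:1]([NH2:5])=[CH:8]\O`. Here C6 is attached to C1, and C8 keeps only its hydroxyl group, its hydrogen and C1. The whole group around C6 has therefore moved from one carbon to the next. C6-C1 forms and C6-C8 breaks. In the drawn structures C1-C8 rises to a double bond. C1-N5 drops to a single bond, and both formal charges are gone. The three atoms C1, C6 and C8 make up the ring of the transition state.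

Three questions are open. Where do the atoms stand as the changes set in? Where on the path does the transition state lie, and how high is it? And how does the molecule look once the top is passed?

Two conventions come in now. For the energies, unless something else is named, an energy here is an electronic energy at B3LYP-D3(BJ)/def2-SVP in the gas phase, and a barrier is counted from the minimum at the reactant end of the path. For the bonds, by bond order is meant the Wiberg bond order in the IAO basis, by charge the IAO charge.

The thing to look at near the start is the distance between C6 and C1 across the corner at C8, beside the bond that still holds C6. The calculation finds that at 1% of the stretch of the path in which the bonds change the electronic energy at B3LYP-D3(BJ)/def2-SVP in the gas phase is 8.5 kcal/mol above the minimum at the reactant end of the path, with C6-C1 at 2.18 Å (bond order 0.10), C6-C8 at 1.54 Å (0.89).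

Where is the top of the path? According to the calculation, the transition state lies at 29% of the stretch of the path in which the bonds change, and judged by how far the bond changes have come, the transition state is central. At this place C6 is held by both of its carbon partners, and the calculation finds that at 29% of the stretch of the path in which the bonds change the electronic energy at B3LYP-D3(BJ)/def2-SVP in the gas phase is 23.9 kcal/mol above the minimum at the reactant end of the path, with C6-C1 at 1.71 Å (bond order 0.59), C6-C8 at 1.75 Å (0.54).

How high is the climb, then? The calculation gives a barrier of 23.9 kcal/mol in electronic energy above the minimum at the reactant end of the path at B3LYP-D3(BJ)/def2-SVP in the gas phase. On the same geometries, a second treatment of the energy gives a barrier of 27.4 kcal/mol in electronic energy above the minimum at the reactant end of the path at ωB97M-V/def2-TZVP//B3LYP-D3(BJ)/def2-SVP in the gas phase.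

Is there a pause anywhere on the way? As the calculation has it, the path has a single stage.

How do the two bonds at C6 move along this stretch? By the calculation, C6-C1 reaches half of its change at 27% of the stretch of the path in which the bonds change, and C6-C8 reaches half of its change at 33% of that stretch.

What remains is the side beyond the top, where the question is what still ties C6 to C8 and how the link to C1 looks. The calculation finds that at 75% of the stretch of the path in which the bonds change the electronic energy at B3LYP-D3(BJ)/def2-SVP in the gas phase is -5.0 kcal/mol above the minimum at the reactant end of the path, with C6-C1 at 1.51 Å (bond order 0.95), C6-C8 at 2.21 Å (0.05).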